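What changes in this step, atom by atom, and what can I say about its barrier? Let us read the drawing: `C[CH2:1][OH:8].CC(C)/[CH:2]=[N:9]/C>>C[CH:1]=[O:8].CC(C)[CH2:2][NH:9]C`. The step drawn here, read from left to right, is an uncatalysed transfer of two hydrogens from an alcohol to an imine.

The alcohol is ethanol: C1 bears a methyl group, H1, one further hydrogen and the oxygen O8, and O8 bears H8. In the imine, C2 bears an isopropyl group and one hydrogen, N9 bears a methyl group, and a double bond joins C2 to N9. H1 passes from C1 to C2, so H1-C1 breaks and H1-C2 forms. H8 passes from O8 to N9, so O8-H8 breaks and H8-N9 forms. C1-O8 rises to a double bond, giving acetaldehyde. C2-N9 drops to a single bond, giving the amine.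

One level serves throughout, B3LYP-D3(BJ)/def2-SVP, and the energies are electronic; a solvent model enters by single points alone, on the geometries optimised in the gas phase; barriers are heights above the separated molecules. The barrier of this step is 18.5 kcal/mol in the gas phase, 19.4 kcal/mol in a conductor-like polarizable continuum model of acetonitrile; the shift with the change of medium is +0.9 kcal/mol. Taking the 167 counted steps of the class together, the shift of the barrier has +1.3 kcal/mol as its median and +0.6 kcal/mol to +1.9 kcal/mol as the span of eight in ten; this step belongs to those counted and lies within that span. For a further step that belongs to this class, its barrier in the gas phase plus 1.3 kcal/mol stands for the one in the conductor-like model of acetonitrile, plus or minus 0.7 kcal/mol, the farthest that the span runs from its median; the margin speaks of the shift alone and leaves open whether the continuum model is right; at 0.7 kcal/mol the margin is over half of the median's 1.3 kcal/mol: the rule says which way the barrier shifts rather than how far. Taking this step as the case, 18.5 kcal/mol plus 1.3 kcal/mol is 19.8 kcal/mol, beside 19.4 kcal/mol computed in the conductor-like model of acetonitrile; the two lie 0.4 kcal/mol apart, inside the margin; with nothing added the gap would be 0.9 kcal/mol. With the geometries unchanged, a better level, ωB97M-V/def2-TZVP, gives this step a gas-phase barrier of 28.4 kcal/mol.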